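Question: what barrier does each of the four cycloaddition paths open to `C/C=C/C=C/Cl` and `O=Cc1cccc(F)c1` have, and how do their transition states compare?

Answer: in the diene `C/[CH:9]=[CH:1]/[CH:7]=[CH:8]/Cl` the chain runs C9, C1, C7, C8, with a methyl group on C9 and a chlorine on C8, so the two ends that can react carry different groups. In the aldehyde `Fc1cccc([CH:2]=[O:3])c1` the carbonyl carbon C2 bears the fluorinated aryl ring and is double-bonded to O3.

The fork lies in which end of the diene meets which end of the carbonyl group. Paths 1 and 2 form C9-C2 and C8-O3, as drawn for path 1 in `C/[CH:9]=[CH:1]/[CH:7]=[CH:8]/Cl.Fc1cccc([CH:2]=[O:3])c1>>C[C@@H:9]1[CH:1]=[CH:7][C@H:8](Cl)[O:3][C@@H:2]1c1cccc(F)c1`; path 2 leads to `C[C@@H:9]1[CH:1]=[CH:7][C@H:8](Cl)[O:3][C@H:2]1c1cccc(F)c1`. Paths 3 and 4 form C8-C2 and C9-O3, as drawn for path 3 in `C/[CH:9]=[CH:1]/[CH:7]=[CH:8]/Cl.Fc1cccc([CH:2]=[O:3])c1>>C[C@@H:9]1[CH:1]=[CH:7][C@H:8](Cl)[C@H:2](c2cccc(F)c2)[O:3]1`; path 4 leads to `C[C@@H:9]1[CH:1]=[CH:7][C@H:8](Cl)[C@@H:2](c2cccc(F)c2)[O:3]1`. Within each pair the bonds are the same and the name differs: the reacting atoms form a ring of six atoms at each transition state, endo on paths 1 and 3, exo on paths 2 and 4. In each drawn product C1-C7 rises to a double bond, while C9-C1, C7-C8 and C2-O3 drop to single bonds. By bond order is meant the Wiberg bond order in the IAO basis, by charge the IAO charge, at B3LYP-D3(BJ)/def2-SVP.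

The forecaster reasoned that the diene end bonding to oxygen would carry partial positive charge. The forecaster argued that a methyl group would stabilise such charge better than a chlorine. The methyl group on C9 should also push electron density toward C8 and make C8 the better nucleophile for C2. The forecaster expected that paths 3 and 4 would lie below paths 1 and 2 since oxygen would close onto the methyl-bearing C9 there. The forecaster judged that the attractive contact of the aryl ring in the endo arrangement would outweigh the relief offered by exo, so endo should lie below exo in each pair.

The level is ωB97M-V/def2-TZVP//B3LYP-D3(BJ)/def2-SVP in the gas phase, the energies are given in electronic energy and a barrier is counted from the separated molecules, unless something else is named. The blind forecast that the barriers would rise in the order path 3, path 4, path 1 and path 2 holds as far as the calculation tells them apart: in rising order of the barrier in electronic energy above the separated molecules at ωB97M-V/def2-TZVP//B3LYP-D3(BJ)/def2-SVP in the gas phase: path 3, 21.3 kcal/mol; path 4, 23.7 kcal/mol, and path 1, 24.1 kcal/mol, about the same; path 2, 26.9 kcal/mol.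

Now to the transition states themselves: the transition state is central in all four paths. Path 1 joins C9 to C2 and C8 to O3: C9-C2 has covered 48% of the way to its product bond order at the transition state of path 1, and C8-O3 has covered 39% of the way to its product bond order. Path 3 joins C8 to C2 and C9 to O3: C8-C2 has covered 46% of the way to its product bond order at the transition state of path 3, and C9-O3 has covered 45% of the way to its product bond order. On the balance of these two bonds, C8-C2 and C9-O3 are about equally far along at the transition state of path 3. Path 2 makes the bonds of path 1: C9-C2 has covered 46% of the way to its product bond order at the transition state of path 2, and C8-O3 has covered 41% of the way to its product bond order. Path 4 makes the bonds of path 3: C8-C2 has covered 43% of the way to its product bond order at the transition state of path 4, and C9-O3 has covered 44% of the way to its product bond order. For this exo path, at the transition state of path 4, C9-O3 and C8-C2 are about equally far along.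

Within the pair that joins C8 to C2, path 3 is favoured over path 4, of the paths computed, and the barrier in electronic energy above the separated molecules at ωB97M-V/def2-TZVP//B3LYP-D3(BJ)/def2-SVP in the gas phase of path 3 lies 2.4 kcal/mol below that of path 4. Set beside the endo path of the other pair, the barrier in electronic energy above the separated molecules at ωB97M-V/def2-TZVP//B3LYP-D3(BJ)/def2-SVP in the gas phase of path 3 lies 2.8 kcal/mol below that of path 1. Set beside its exo path, the barrier in electronic energy above the separated molecules at ωB97M-V/def2-TZVP//B3LYP-D3(BJ)/def2-SVP in the gas phase of path 3 lies 5.6 kcal/mol below that of path 2. The four barriers cover a range of 5.6 kcal/mol between the lowest and the highest value of the barrier in electronic energy above the separated molecules at ωB97M-V/def2-TZVP//B3LYP-D3(BJ)/def2-SVP in the gas phase in the series.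

The level used for the geometries gives barriers of its own. Path 3 has a barrier on path 3 of 16.2 kcal/mol in electronic energy above the separated molecules at B3LYP-D3(BJ)/def2-SVP in the gas phase. Path 4 has a barrier on path 4 of 18.1 kcal/mol in electronic energy above the separated molecules at B3LYP-D3(BJ)/def2-SVP in the gas phase.

Turning to the products of the four paths, in rising order of the reaction energy in electronic energy between the separate, relaxed molecules of the two sides at ωB97M-V/def2-TZVP//B3LYP-D3(BJ)/def2-SVP in the gas phase: path 2, -28.2 kcal/mol; path 3, -25.5 kcal/mol, and path 4, -25.0 kcal/mol, about the same; path 1, -22.4 kcal/mol.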